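`Fc1cccc([C@H:1]2[CH2:3][CH:7]=[N:9]2)c1`

Four bonds change here, and all four link atoms that are already neighbours in the reactant: C3-C1 breaks, C3-C7 rises to a double bond, N9-C1 rises to a double bond, and C7-N9 drops to a single bond. The reaction as drawn is `Fc1cccc([C@H:1]2[CH2:3][CH:7]=[N:9]2)c1>>Fc1cccc(/[CH:1]=[N:9]/[CH:7]=[CH2:3])c1`.

The reactant, `Fc1cccc([C@H:1]2[CH2:3][CH:7]=[N:9]2)c1`, is a four-membered ring of three carbons and one nitrogen. Going round it, C1 is joined to C3, C3 to C7, C7 to N9, and N9 back to C1. C3 is a methylene group that stands between C1 and C7. C7 carries one hydrogen, and N9 carries none. C1 is the saturated ring carbon next to nitrogen, and it is the one stereocentre of the molecule. It bears a single hydrogen and the one substituent on the ring, a phenyl group with a fluorine atom in the meta position relative to the attachment to C1. Neither C3 nor C7 bears any group beyond its hydrogens, and N9 has only its two ring neighbours.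

The product, `[CH2:3]=[CH:7]/[N:9]=[CH:1]/c1cccc(F)c1`, has lost the four-membered ring and is an open chain that runs C1, N9, C7, C3. No hydrogen moves: C1 keeps one, C7 keeps one, and C3 keeps two. The fluorophenyl group stays on C1, which is now an imine carbon and no longer a stereocentre, and the fluorine stays meta. C7 and C3 end up as a vinyl group on N9, with C3 as its terminal methylene.

A card of this reaction's class is counted over 46 reactions that we have computed ourselves, each with a path that joins its two ends; each is, as drawn, a four-electron ring opening of a 1-azetine; all of them are computed here along the path that forms the new carbon-nitrogen double bond in the (E) form, and start from a 1-azetine with a group at position 4, the saturated carbon on nitrogen. Energies are electronic energies at ωB97M-V/def2-TZVP//B3LYP-D3(BJ)/def2-SVP in the gas phase; a barrier counts from the minimum at the reactant end of the path. The card's barriers have a median of 30.6 kcal/mol; eight of ten lie between 26.7 kcal/mol and 34.4 kcal/mol. With each member left out in turn, the median of the others misses its barrier by 2.3 kcal/mol on the mean and comes within two kcal/mol for 59% of them. This reaction's own estimate, made without it, is 30.6 kcal/mol. Calculated, the barrier is 30.2 kcal/mol. Against the card's middle eight tenths this barrier lies inside the span. The estimate is 0.4 kcal/mol too high; this miss is smaller than the card's mean error, 2.3 kcal/mol. At the saddle point, C3-C1 measures 2.06 Å to 2.11 Å in eight of ten of the card's reactions, 2.09 Å by the card's estimate and 2.09 Å in the calculation. By how far its bonds have changed, this is a central transition state.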